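Exam question: by which paths does `C=[N+]([O-])c1ccccc1` add to `C=CCC#N`, and how high is the barrier on each?

All four paths start from these two molecules, and all four end in a saturated ring of five atoms that carries the phenyl group on nitrogen and the cyano-bearing side chain on a ring carbon. With labels, the partners are `c1ccc([N+:7](=[CH2:4])[O-:5])cc1` and `N#CC[CH:6]=[CH2:1]`. C4 and O5 are both bonded to N7, C1 is the unsubstituted end of the double bond, and C6 carries the side chain. On every path the C4-N7 double bond drops to a single bond, the C1-C6 double bond drops to a single bond, and two new bonds form, one at C4 and one at O5.

The fork lies in which carbon of the double bond meets which end of the partner. Where C4-C1 and O5-C6 form, the substituted carbon is bound to oxygen, and the product is `N#CC[C@@H:6]1[CH2:1][CH2:4][N:7](c2ccccc2)[O:5]1` on the exo path and `N#CC[C@H:6]1[CH2:1][CH2:4][N:7](c2ccccc2)[O:5]1` on the endo path. Where C4-C6 and O5-C1 form, the substituted carbon is bound to carbon, and the product is `N#CC[C@H]1CON(c2ccccc2)C1` on the endo path and `N#CC[C@@H]1CON(c2ccccc2)C1` on the exo path. Within each pair the same bonds form, and the two paths differ by the names exo and endo. The two products drawn for each pair are mirror images, but the hand drawn is arbitrary, as each path gives both enantiomers.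

How far have the new bonds come at each transition state, how high is each barrier, and what sets the transition states apart? For the bonds, bond orders are Wiberg bond orders in the IAO basis and charges are IAO charges, at B3LYP-D3(BJ)/def2-SVP. For the energies, the level is ωB97M-V/def2-TZVP//B3LYP-D3(BJ)/def2-SVP in the gas phase and the energies are given in electronic energy, unless something else is named; a barrier is counted from the separated molecules.

Take the exo substituted carbon at oxygen path. C4-C1 has covered 39% of the way to its product bond order at the transition state of the exo substituted carbon at oxygen path, and O5-C6 has covered 31% of the way to its product bond order. The calculation gives this path a barrier of 5.0 kcal/mol in electronic energy above the separated molecules at ωB97M-V/def2-TZVP//B3LYP-D3(BJ)/def2-SVP in the gas phase on the exo substituted carbon at oxygen path.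

Now the endo substituted carbon at oxygen path, with the same pair of new bonds. C4-C1 has covered 42% of the way to its product bond order at the transition state of the endo substituted carbon at oxygen path, and O5-C6 has covered 33% of the way to its product bond order. Its computed transition state has a barrier of 8.8 kcal/mol in electronic energy above the separated molecules at ωB97M-V/def2-TZVP//B3LYP-D3(BJ)/def2-SVP in the gas phase on the endo substituted carbon at oxygen path.

Next comes the endo substituted carbon at carbon path, where C4-C6 and O5-C1 are the new bonds. C4-C6 has covered 39% of the way to its product bond order at the transition state of the endo substituted carbon at carbon path, and O5-C1 has covered 34% of the way to its product bond order. This path shows a barrier of 7.8 kcal/mol in electronic energy above the separated molecules at ωB97M-V/def2-TZVP//B3LYP-D3(BJ)/def2-SVP in the gas phase on the endo substituted carbon at carbon path.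

The exo substituted carbon at carbon path remains. C4-C6 has covered 39% of the way to its product bond order at the transition state of the exo substituted carbon at carbon path, and O5-C1 has covered 35% of the way to its product bond order. Its optimised transition state comes to a barrier of 9.3 kcal/mol in electronic energy above the separated molecules at ωB97M-V/def2-TZVP//B3LYP-D3(BJ)/def2-SVP in the gas phase on the exo substituted carbon at carbon path.

Which path has the lowest barrier, and how wide is the spread? The lowest barrier in electronic energy above the separated molecules at ωB97M-V/def2-TZVP//B3LYP-D3(BJ)/def2-SVP in the gas phase in the series is 5.0 kcal/mol, on the exo substituted carbon at oxygen path. The series spans a range of 4.3 kcal/mol between the lowest and the highest value of the barrier in electronic energy above the separated molecules at ωB97M-V/def2-TZVP//B3LYP-D3(BJ)/def2-SVP in the gas phase in the series. The exo substituted carbon at oxygen path is favoured over the endo substituted carbon at carbon path, of the paths computed: going from the exo substituted carbon at oxygen path to the endo substituted carbon at carbon path raises the barrier in electronic energy above the separated molecules at ωB97M-V/def2-TZVP//B3LYP-D3(BJ)/def2-SVP in the gas phase by 2.8 kcal/mol, from 5.0 kcal/mol to 7.8 kcal/mol. Between the two paths that bond C6 to C4, the barrier in electronic energy above the separated molecules at ωB97M-V/def2-TZVP//B3LYP-D3(BJ)/def2-SVP in the gas phase on the endo substituted carbon at carbon path, 7.8 kcal/mol, is lower than that on the exo substituted carbon at carbon path, 9.3 kcal/mol.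

What sets the transition states apart? Start with their place on the path: the transition state is early in all four paths. How do the two new bonds stand against each other on the exo substituted carbon at carbon path? At the transition state of the exo substituted carbon at carbon path, C4-C6 and O5-C1 are about equally far along. How much charge does oxygen carry? In rising order of the charge on O5 at the transition state: the endo substituted carbon at oxygen path, -0.46 e, and the exo substituted carbon at oxygen path, -0.46 e, about the same; the endo substituted carbon at carbon path, -0.43 e, and the exo substituted carbon at carbon path, -0.43 e, about the same. And the two carbons of the former double bond? At C1, the calculation places a charge of -0.32 e on C1 at the transition state of the exo substituted carbon at oxygen path and a charge of -0.23 e on C1 at the transition state of the endo substituted carbon at carbon path. At C6, the computed structures carry a charge of -0.07 e on C6 at the transition state of the exo substituted carbon at oxygen path and a charge of -0.16 e on C6 at the transition state of the endo substituted carbon at carbon path.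

Last, the products. In rising order of the reaction energy in electronic energy between the separate, relaxed molecules of the two sides at ωB97M-V/def2-TZVP//B3LYP-D3(BJ)/def2-SVP in the gas phase: the exo substituted carbon at oxygen path, -41.6 kcal/mol; the endo substituted carbon at oxygen path, -40.4 kcal/mol, and the exo substituted carbon at carbon path, -39.5 kcal/mol, and the endo substituted carbon at carbon path, -39.4 kcal/mol, about the same. Within each pair of exo and endo paths, the energy gap between the mirror-image products can only come from the conformers computed.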